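Question: in the step `CC[N+:5](=[CH2:1])[O-:3].N#CC[N:4]=[CH2:7]>>CC[N:5]1[CH2:1][N:4](CC#N)[CH2:7][O:3]1`, which bonds have to be made, which double bonds are gone, and what stands at the reacting atoms?

As drawn, from left to right, this step is a 1,3-dipolar cycloaddition of a nitrone to an imine.

C1-N4 forms between the methylene carbon of the nitrone and the nitrogen of the imine, and O3-C7 forms between the nitrone oxygen and the methylene carbon of the imine. These are the two new bonds of the product side. C1-N5 drops to a single bond, and N4-C7 drops to a single bond, so the two double bonds of the drawn left side are gone. On the left stands the nitrone `[CH2:1]=[N+:5]([O-:3])CC`, drawn with a formal positive charge on N5 and a formal negative charge on O3. N5 carries an ethyl group, and C1 bears two hydrogens. The other molecule on the left is the uncharged imine `[CH2:7]=[N:4]CC#N`. N4 carries a cyanomethyl group, whose cyano group lies outside the reacting atoms, and C7 bears two hydrogens. On the right stands one uncharged molecule, `CC[N:5]1[CH2:1][N:4](CC#N)[CH2:7][O:3]1`, with a saturated ring of five atoms: N5, C1, N4, C7 and O3. Neither N5 nor O3 carries a formal charge on this side.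

The geometries, the harmonic frequencies and the energies all come from one level, B3LYP-D3(BJ)/def2-SVP in the gas phase; throughout this class two molecules become one; the two reaction energies told here are taken between the separate, relaxed molecules of the two sides, as the product side's energy less the reactant side's; each species counts as an ideal gas at 1 atm, 298.15 K. This step's reaction energy: -25.6 kcal/mol in electronic energy, -8.3 kcal/mol in free energy; the correction is +17.3 kcal/mol. By itself the entropy term is +13.9 kcal/mol: of two molecules' translation and rotation only one molecule's is left in the product; the remaining +3.4 kcal/mol of the correction comes from zero-point energy and thermal enthalpy. Across all classes, over 22,021 computed steps in which two molecules become one (none larger than 28 non-hydrogen atoms), the middle one of the corrections is +18.1 kcal/mol; four in five stay between +16.1 kcal/mol and +19.7 kcal/mol; for a similar step of a class not counted here: add 18.1 kcal/mol to its electronic reaction energy; margin 2.0 kcal/mol. That margin comes from the classes counted, most of them cycloadditions, and does not hold for every class: many steps that join two molecules add only about 15 kcal/mol. +17.6 kcal/mol is the median correction of 73 counted steps of this one class; four in five of them lie from +17.0 kcal/mol to +18.6 kcal/mol; this step's own correction lies inside that range. Knowing the class sharpens the estimate: add 17.6 kcal/mol to the electronic reaction energy of a further step to reach the one in free energy, margin 1.0 kcal/mol, that range's farthest reach from its median; the margins told here describe the correction's spread, not the reaction energy's accuracy. Worked on this step, the rule by the count of molecules gives -7.5 kcal/mol; computed: -8.3 kcal/mol; 0.8 kcal/mol apart, inside the count's margin of 2.0 kcal/mol. By the class's rule the estimate is -25.6 kcal/mol plus 17.6 kcal/mol, or -8.0 kcal/mol: a gap of 0.3 kcal/mol to the computed -8.3 kcal/mol, inside that rule's margin of 1.0 kcal/mol; the nearer estimate is the class's.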